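`CC(C)[S:3][O:1][CH2:5][C:9]#[C:8]C#N`

How high is the barrier of the step below, and which number does that word stand for?

S3 carries the isopropyl group and is bonded to O1, O1 is bonded to the methylene carbon C5, and C5 is bonded to C9; C9 is joined by a triple bond to C8, and C8 bears the cyano group. As drawn, the step is `CC(C)[S:3][O:1][CH2:5][C:9]#[C:8]C#N>>CC(C)[S@@:3](=[O:1])[C:8](C#N)=[C:9]=[CH2:5]`. As drawn, from left to right, this step is a [2,3]-sigmatropic rearrangement of a propargylic sulfenate to an allenyl sulfoxide. C8-S3 forms and C5-O1 breaks; C9-C5 gains double-bond character, as does O1-S3, and C8-C9 is drawn as a triple bond on the left and a double bond on the right. At the transition state the reacting atoms form a ring of five atoms.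

From the structures the forecaster mistakenly took the cyano group to make C8 the natural site for attack by the sulfur lone pair, and expected that to lower the barrier; the cyano group in fact makes the far alkyne carbon, C9, the electrophilic one. The forecaster reasoned that the isopropyl group would help the same attack. The forecaster expected an easy step. The forecaster reasoned that trading the weak sulfur-oxygen single bond and a carbon-oxygen bond for a strong sulfinyl bond and a carbon-sulfur bond should release much energy. Turning the alkyne into an allene should eat some of that gain, but the forecaster expected a clearly exothermic reaction.

Here the level is ωB97M-V/def2-TZVP//B3LYP-D3(BJ)/def2-SVP in the gas phase, energies are told in electronic energy and a barrier is measured from the reactant at its lowest located minimum, save where something else is named. The calculation gives a 21.2 kcal/mol barrier in electronic energy above the reactant at its lowest located minimum at ωB97M-V/def2-TZVP//B3LYP-D3(BJ)/def2-SVP in the gas phase. The blind forecast of 17.0 kcal/mol for the barrier in electronic energy above the reactant at its lowest located minimum at ωB97M-V/def2-TZVP//B3LYP-D3(BJ)/def2-SVP in the gas phase lies 4.2 kcal/mol under the calculated value.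

Zero-point energy is the vibrational energy that a molecule keeps even at absolute zero. With that term in place, the climb comes out as a 19.4 kcal/mol barrier in electronic energy with zero-point energy above the reactant at its lowest located minimum at ωB97M-V/def2-TZVP//B3LYP-D3(BJ)/def2-SVP in the gas phase. For enthalpy, the saddle point stands at a 19.1 kcal/mol barrier in enthalpy above the reactant at its lowest located minimum at ωB97M-V/def2-TZVP//B3LYP-D3(BJ)/def2-SVP in the gas phase. Free energy in the harmonic treatment brings a 21.1 kcal/mol barrier in free energy (harmonic, 1 atm) above the reactant at its lowest located minimum at ωB97M-V/def2-TZVP//B3LYP-D3(BJ)/def2-SVP in the gas phase. Going from electronic energy to free energy (harmonic, 1 atm) at B3LYP-D3(BJ)/def2-SVP in the gas phase moves the barrier, counted from the reactant at its lowest located minimum, by 0.1 kcal/mol: the two values count as about the same. Treating the low modes after Grimme yields a 20.2 kcal/mol barrier in free energy (low modes after Grimme, 1 atm) above the reactant at its lowest located minimum at ωB97M-V/def2-TZVP//B3LYP-D3(BJ)/def2-SVP in the gas phase. The other standard state appears in two further values: a 21.1 kcal/mol barrier in free energy (harmonic, 1 M) above the reactant at its lowest located minimum at ωB97M-V/def2-TZVP//B3LYP-D3(BJ)/def2-SVP in the gas phase and a 20.2 kcal/mol barrier in free energy (low modes after Grimme, 1 M) above the reactant at its lowest located minimum at ωB97M-V/def2-TZVP//B3LYP-D3(BJ)/def2-SVP in the gas phase.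

The count can also start from the minimum at the reactant end of the path, and from there the climb is a 21.2 kcal/mol barrier in electronic energy above the minimum at the reactant end of the path at ωB97M-V/def2-TZVP//B3LYP-D3(BJ)/def2-SVP in the gas phase.

The step leads to the allene. The reaction has a reaction energy of -3.2 kcal/mol in electronic energy between the reactant and the product, each at its lowest located minimum at ωB97M-V/def2-TZVP//B3LYP-D3(BJ)/def2-SVP in the gas phase. The blind forecast of -24.0 kcal/mol for the reaction energy in electronic energy between the reactant and the product, each at its lowest located minimum at ωB97M-V/def2-TZVP//B3LYP-D3(BJ)/def2-SVP in the gas phase lies 20.8 kcal/mol under the calculated value. The path has a reaction energy of -1.3 kcal/mol in electronic energy between the minima at the two ends of the path at ωB97M-V/def2-TZVP//B3LYP-D3(BJ)/def2-SVP in the gas phase. The path also has a reaction energy of 8.6 kcal/mol in electronic energy between the minima at the two ends of the path at B3LYP-D3(BJ)/def2-SVP in the gas phase.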